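Does it matter for the barrier which group hangs on the aldehyde, a 3-pyridyl or a dimethylcarbamoyl?

Let us begin with what the drawing tells us. The 3-pyridyl member reacts like this: `FC(F)(F)[C:8]([CH:1]=[CH2:5])=[CH2:9].c1cncc(C[CH:2]=[O:6])c1>>FC(F)(F)[C:8]1=[CH:1][CH2:5][C@H:2](Cc2cccnc2)[O:6][CH2:9]1`. The diene `[CH2:5]=[CH:1][C:8](=[CH2:9])C(F)(F)F` bears a trifluoromethyl group on C8, the carbon joined to C9. The other member brings the same diene together with the aldehyde `CN(C)C(=O)C[CH:2]=[O:6]`, where the first had the aldehyde `[O:6]=[CH:2]Cc1cccnc1`. In both aldehydes C2 is the carbonyl carbon and O6 its oxygen. Two bonds form, C5-C2 and C9-O6, so a ring of six atoms closes. C1-C8 rises to a double bond, while C5-C1, C8-C9 and C2-O6 each drop to a single bond. The one change lies in the group on the methylene carbon attached to C2. That group stands on no atom that gains a bond, one carbon away from C2.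

What would one expect from these structures? The forecaster reasoned that the aldehyde carbonyl would be the electron-poor partner and that the varied group would act on it mainly through induction. It expected the dimethylcarbamoyl group to drain electron density from C2 and make that carbon more receptive to attack by C5. The 3-pyridyl group was thought to be only mildly withdrawing, with its ring nitrogen too remote to change the carbonyl much. The forecaster reasoned that the relay through one saturated carbon would attenuate the effect, and it guessed a size for the gap. The forecaster concluded that the dimethylcarbamoyl member would have the lower barrier.

Here the level is ωB97M-V/def2-TZVP//B3LYP-D3(BJ)/def2-SVP in the gas phase, energies are told in electronic energy and a barrier is measured from the separated molecules, save where something else is named. The members are compared by their exo transition states, and the endo ones are left out. The blind forecast that the dimethylcarbamoyl member would have the lower barrier holds: the barrier in electronic energy above the separated molecules at ωB97M-V/def2-TZVP//B3LYP-D3(BJ)/def2-SVP in the gas phase for the 3-pyridyl member, 22.7 kcal/mol, is higher than that for the dimethylcarbamoyl member, 21.5 kcal/mol. As for the size, the blind forecast of 1.5 kcal/mol for the gap by which the dimethylcarbamoyl member would lie below the other, both barriers taken in electronic energy above the separated molecules at ωB97M-V/def2-TZVP//B3LYP-D3(BJ)/def2-SVP in the gas phase, came out 0.3 kcal/mol too large, which counts as a hit. In the calculation, the barrier in electronic energy above the separated molecules at ωB97M-V/def2-TZVP//B3LYP-D3(BJ)/def2-SVP in the gas phase of the 3-pyridyl member lies 1.2 kcal/mol above that of the dimethylcarbamoyl member.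

Now look at each member's transition state. The varied group stands on the carbon next to C2. The bond to ask about next is C5-C2, and then C9-O6 at the other end of the diene. The bond orders are of Wiberg's kind, in the IAO basis, at B3LYP-D3(BJ)/def2-SVP. The two members are about the same in the C5-C2 distance, the C9-O6 distance, the share of its change in bond order that C5-C2 has made and the share of its change in bond order that C9-O6 has made, all at the transition state. Along the path, the transition state is central in both members.

Where does the step end? The reaction energy in electronic energy between the separate, relaxed molecules of the two sides at ωB97M-V/def2-TZVP//B3LYP-D3(BJ)/def2-SVP in the gas phase for the dimethylcarbamoyl member, -31.7 kcal/mol, and that for the 3-pyridyl member, -31.4 kcal/mol, are about the same.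

Last, how far does the effect hang on the method? The barrier in electronic energy above the separated molecules at B3LYP-D3(BJ)/def2-SVP in the gas phase for the dimethylcarbamoyl member, 15.3 kcal/mol, is lower than that for the 3-pyridyl member, 17.2 kcal/mol.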